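The reacting carbons of `F[C:11]1=[CH:10][CH2:13][CH2:6][CH:2]=[CH:1]1`, C13 and C6, are ring methylene carbons bonded to each other, and the one substituent on the ring, a fluorine, sits on C11, two ring bonds from C13 and three from C6. The alkene `N#C/[CH:7]=[CH:9]/C#N` carries one cyano group on each of its reacting carbons, C7 and C9, trans across the C7-C9 double bond. The reaction as drawn is `F[C:11]1=[CH:10][CH2:13][CH2:6][CH:2]=[CH:1]1.N#C/[CH:7]=[CH:9]/C#N>>F[c:11]1[cH:10][cH:13][cH:6][cH:2][cH:1]1.N#C[CH2:7][CH2:9]C#N`. The step drawn here, read from left to right, is a transfer of two hydrogens from a dihydroarene to an alkene, drawn as one step. The fluorinated reactant is a six-membered ring with two carbon-carbon double bonds, C11-C10 and C2-C1. On the product side stand fluorobenzene, `F[c:11]1[cH:10][cH:13][cH:6][cH:2][cH:1]1`, and butanedinitrile, `N#C[CH2:7][CH2:9]C#N`, a saturated chain with a cyano group at each end. Two bonds are new, H13-C7 and H6-C9, and two are gone, H13-C13 and C6-H6. Each of C13 and C6 bears two hydrogens on the left and gives up one of them, and each of C7 and C9 ends as a methylene carbon. C7-C9 drops to a single bond. In the ring that becomes the benzene ring of fluorobenzene, C13-C6, C13-C10, C6-C2 and C1-C11 gain double-bond character, and C2-C1 and C11-C10 lose double-bond character. In this class two molecules become two others; geometries, harmonic frequencies and energies are all computed at B3LYP-D3(BJ)/def2-SVP in the gas phase; both reaction energies are taken between the separate, relaxed molecules of the two sides, the reactant side's energy being taken off the product side's; each species counts as an ideal gas at 1 atm, 298.15 K. The correction of this step is +1.7 kcal/mol: its reaction energy is -38.5 kcal/mol in electronic energy and -36.8 kcal/mol in free energy. By itself the entropy term is +0.6 kcal/mol: no molecule is gained or lost, so little free motion is traded for vibration or back; beside the entropy term stands +1.1 kcal/mol of zero-point energy and thermal enthalpy. Taking every class together, over 2,071 computed steps in which two molecules become two others, none larger than 23 non-hydrogen atoms, +1.9 kcal/mol is the median correction, and from +0.1 kcal/mol to +3.7 kcal/mol lie four in five; without a class to go by, the estimate is the electronic reaction energy plus 1.9 kcal/mol, give or take 1.8 kcal/mol. A step run backwards has the opposite correction, though, so that estimate holds only for steps like those counted. Within the class, over 42 counted steps, the correction has its median at +1.2 kcal/mol; +0.2 kcal/mol to +1.7 kcal/mol holds four of five; the step told here stands at the upper end of that range. On a further step of the class the estimate of the reaction energy in free energy is its electronic reaction energy plus 1.2 kcal/mol, give or take 1.0 kcal/mol, as far as that range reaches from the median; a margin here is on the correction alone, not on the reaction energy's own accuracy. For this step the coarser estimate is -36.6 kcal/mol, the computed value -36.8 kcal/mol: 0.2 kcal/mol away, inside the coarser rule's margin of 1.8 kcal/mol. By the class's median, -38.5 kcal/mol plus 1.2 kcal/mol, the estimate for this step is -37.3 kcal/mol: a gap of 0.5 kcal/mol to the computed -36.8 kcal/mol, inside the class's margin of 1.0 kcal/mol; here the coarser rule comes nearer.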